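Look at the drawing before anything else: `C[C:1]#[N+:4][CH2-:5].COC(=O)C[C:9]#[C:6]C>>COC(=O)C[C:9]1=[C:6](C)[CH2:5][N:4]=[C:1]1C`. On the left, C1 carries a methyl group and C5 is a bare methylene end, with N4 between them. On the alkyne, C6 carries a methyl group and C9 carries a methylene group that leads on to the ester group. C1-C9 forms and C5-C6 forms, and C9-C6 and C1-N4 each go from drawn triple to drawn double. The product is a five-membered ring with one nitrogen in it, and the ester side chain comes along unchanged.

The step drawn here, read from left to right, is a 1,3-dipolar cycloaddition of a nitrile ylide to an alkyne.

How high is the climb, and how much energy comes out? The forecaster reasoned that the methylene insulated the ester from the alkyne. It reasoned that the alkyne would be a poor acceptor for the ylide, with a mildly donating methyl group on C6. The forecaster thought the methyl group on C1 would slightly deactivate the dipole. It expected the reactivity of a nitrile ylide to keep the climb in check all the same. The forecaster reasoned that the closing ring should quench the charge separation of the ylide and make the step strongly exothermic.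

Now to the figures. The setting, unless another is named: electronic energy, ωB97M-V/def2-TZVP//B3LYP-D3(BJ)/def2-SVP, the gas phase, with a barrier measured from the separated molecules. The calculation gives an 8.8 kcal/mol barrier at ωB97M-V/def2-TZVP//B3LYP-D3(BJ)/def2-SVP in the gas phase, in electronic energy, above the separated molecules. The blind forecast of 12.0 kcal/mol for the barrier in electronic energy above the separated molecules at ωB97M-V/def2-TZVP//B3LYP-D3(BJ)/def2-SVP in the gas phase was 3.2 kcal/mol too high.

Zero-point energy is the vibrational energy that a molecule keeps even at absolute zero. With it counted in, the step shows a 10.3 kcal/mol barrier at ωB97M-V/def2-TZVP//B3LYP-D3(BJ)/def2-SVP in the gas phase, in electronic energy with zero-point energy, above the separated molecules. The barrier, counted from the separated molecules, rises by 1.5 kcal/mol when electronic energy with zero-point energy takes the place of electronic energy at B3LYP-D3(BJ)/def2-SVP in the gas phase. Enthalpy gives a 9.7 kcal/mol barrier at ωB97M-V/def2-TZVP//B3LYP-D3(BJ)/def2-SVP in the gas phase, in enthalpy, above the separated molecules. The barrier, counted from the separated molecules, moves by 0.9 kcal/mol when enthalpy takes the place of electronic energy at B3LYP-D3(BJ)/def2-SVP in the gas phase: the two values count as about the same. Next comes free energy, where the step shows a 23.5 kcal/mol barrier at ωB97M-V/def2-TZVP//B3LYP-D3(BJ)/def2-SVP in the gas phase, in free energy (harmonic, 1 atm), above the separated molecules. The barrier, counted from the separated molecules, rises by 14.7 kcal/mol when free energy (harmonic, 1 atm) takes the place of electronic energy at B3LYP-D3(BJ)/def2-SVP in the gas phase. Another treatment of the low modes gives a 23.5 kcal/mol barrier at ωB97M-V/def2-TZVP//B3LYP-D3(BJ)/def2-SVP in the gas phase, in free energy (low modes after Grimme, 1 atm), above the separated molecules. A change of standard state gives a 21.6 kcal/mol barrier at ωB97M-V/def2-TZVP//B3LYP-D3(BJ)/def2-SVP in the gas phase, in free energy (harmonic, 1 M), above the separated molecules. Both changes at once give a 21.6 kcal/mol barrier at ωB97M-V/def2-TZVP//B3LYP-D3(BJ)/def2-SVP in the gas phase, in free energy (low modes after Grimme, 1 M), above the separated molecules.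

Now keep the same geometries and change the method. With the saddle point and the minima on both sides kept as optimised at B3LYP-D3(BJ)/def2-SVP, the barrier in electronic energy above the separated molecules in the gas phase comes to 5.5 kcal/mol at B3LYP-D3(BJ)/def2-SVP, 8.2 kcal/mol at M06-2X/6-311+G(d,p), 6.9 kcal/mol at PBE0-D3(BJ)/def2-TZVP, 9.2 kcal/mol at ωB97X-D/6-311+G(d,p) and 8.8 kcal/mol at ωB97M-V/def2-TZVP. Taken one at a time, set against B3LYP-D3(BJ)/def2-SVP, M06-2X/6-311+G(d,p)//B3LYP-D3(BJ)/def2-SVP raises the barrier, counted from the separated molecules, by 2.7 kcal/mol; both barriers are in electronic energy in the gas phase. Next, set against B3LYP-D3(BJ)/def2-SVP, PBE0-D3(BJ)/def2-TZVP//B3LYP-D3(BJ)/def2-SVP raises the barrier, counted from the separated molecules, by 1.4 kcal/mol; both barriers are in electronic energy in the gas phase. Then, set against B3LYP-D3(BJ)/def2-SVP, ωB97X-D/6-311+G(d,p)//B3LYP-D3(BJ)/def2-SVP raises the barrier, counted from the separated molecules, by 3.7 kcal/mol; both barriers are in electronic energy in the gas phase.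

Where does the step lead? The path ends on a reaction energy of -93.1 kcal/mol at ωB97M-V/def2-TZVP//B3LYP-D3(BJ)/def2-SVP in the gas phase, in electronic energy, between the minima at the two ends of the path. The same path also shows a reaction energy of -87.4 kcal/mol at B3LYP-D3(BJ)/def2-SVP in the gas phase, in electronic energy, between the minima at the two ends of the path. The step also has a reaction energy of -97.5 kcal/mol at ωB97M-V/def2-TZVP//B3LYP-D3(BJ)/def2-SVP in the gas phase, in electronic energy, between the separate, relaxed molecules of the two sides. The blind forecast of -70.0 kcal/mol for the reaction energy in electronic energy between the separate, relaxed molecules of the two sides at ωB97M-V/def2-TZVP//B3LYP-D3(BJ)/def2-SVP in the gas phase was 27.5 kcal/mol too high.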